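`Cc1ccc([N:8]=[N+:4]=[N-:6])cc1.C/[CH:9]=[CH:5]\OC(F)(F)F`

Five atoms make up the ring in which the bonds change: N8, N4 and N6 of the azide chain, and C5 and C9 of the alkene. The step as drawn is `Cc1ccc([N:8]=[N+:4]=[N-:6])cc1.C/[CH:9]=[CH:5]\OC(F)(F)F>>Cc1ccc([N:8]2[N:4]=[N:6][C@@H:9](C)[C@H:5]2OC(F)(F)F)cc1`. The step drawn here, read from left to right, is a 1,3-dipolar cycloaddition of an azide to an alkene.

Start with what the drawing shows. N8 carries a benzene ring, and the para position of that ring holds a methyl group. In the azide chain, N4 is the central atom and bears the positive formal charge, while N6 is the terminal atom and bears the negative one. On the other partner, C5 carries the oxygen of the trifluoromethoxy group and C9 carries a methyl group, and these two substituents stand on the same side of the double bond C5-C9.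

Two bonds form, N8-C5 and N6-C9. N8-N4 drops to a single bond, and C5-C9 drops to a single bond. The product is drawn with a five-membered ring that holds N8, N4, N6, C9 and C5, and its one double bond joins N4 and N6. C5 and C9 each keep their substituent and their hydrogen, and both are stereocentres in the product. What the drawing leaves open is the position of the transition state, its height and the energy of the whole step.

Numbers for these need a convention. Unless something else is named, an energy here is an electronic energy at B3LYP-D3(BJ)/def2-SVP in the gas phase and a barrier is counted from the complex of the two partners. Bond orders are Wiberg bond orders in the IAO basis. In the calculation, the path runs in one stage.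

Where does the transition state lie? 40% of the stretch of the path in which the bonds change lies before the transition state. The bonds to look at there are N8-C5 and N6-C9: at 40% of the stretch of the path in which the bonds change, the electronic energy at B3LYP-D3(BJ)/def2-SVP in the gas phase is 22.1 kcal/mol above the complex of the two partners, with N8-C5 at 2.18 Å (bond order 0.30), N6-C9 at 2.07 Å (0.39).

How far have the forming bonds come at the transition state, counted against their whole change? At the transition state the two forming bonds stand, on average, at 35% of their change in bond order; under 40% counts as early and over 60% as late, so it is early; the per cent of the stretch measures something else, the place on the way.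

How high is the barrier? The calculation gives a 22.1 kcal/mol barrier above the complex of the two partners, in electronic energy at B3LYP-D3(BJ)/def2-SVP in the gas phase. Beside it stands a 26.0 kcal/mol barrier above the complex of the two partners, in electronic energy at ωB97M-V/def2-TZVP//B3LYP-D3(BJ)/def2-SVP in the gas phase.

What do N8-C5 and N6-C9 look like toward the close of the stretch? At 97% of the stretch of the path in which the bonds change, the electronic energy at B3LYP-D3(BJ)/def2-SVP in the gas phase is 11.1 kcal/mol below the complex of the two partners, with N8-C5 at 1.58 Å (bond order 0.90), N6-C9 at 1.51 Å (0.96). From the point at 97% of that stretch the energy has 11.5 kcal/mol yet to fall to the minimum at the product end of the path. For the whole step there is a reaction energy that comes to -22.6 kcal/mol between the minima at the two ends of the path, in electronic energy at B3LYP-D3(BJ)/def2-SVP in the gas phase.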